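This case begins with what a forecaster could know before any calculation. It had the structures of the substrate and the pyridone, the list of bonds that change, the level of theory and the medium. It had no energy, no length and no bond order from the calculation.

The reaction as drawn is `[H]/N=C(\Nc1cccc(OC[C@@H]2C[C@@H](OCc3cccc(F)c3)C[N@@H+:11]2[C@@:9](C)(Oc2ccccc2)[O-:1])c1)c1cccs1.c1cc[nH:4][c:10](=[O:5])c1>>[H]/N=C(\Nc1cccc(OC[C@@H]2C[C@@H](OCc3cccc(F)c3)C[N:11]2[C@@:9](C)(Oc2ccccc2)[OH:1])c1)c1cccs1.c1cc[n:4][c:10]([OH:5])c1`. The step is a proton relay through 2-pyridone which converts a zwitterionic tetrahedral adduct into the neutral form.

The drawing alone shows a good deal. The substrate holds a five-membered saturated ring with one nitrogen. N11 belongs to that ring, bears H11 and carries a formal positive charge. C9 is bonded to N11, a methyl group, a phenoxy group and O1, and O1 carries a formal negative charge. The pyridone is a six-membered ring. In it, H4 sits on N4, and O5 is double-bonded to C10. Two bonds form, O1-H4 and H11-O5, and two break, N11-H11 and N4-H4. O5-C10 becomes single. In the products, the former H4 is on O1, the former H11 is on O5, and neither N11 nor O1 bears a formal charge.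

The forecaster pictured a double proton relay with no stable ion pair between the two transfers. It judged the zwitterionic substrate to be very poorly stabilised in the gas phase. It reasoned that only one tetrahedral carbon held the two charges apart. The forecaster concluded that the barrier should be very small. It expected the electronic barrier to be small, and it expected the loss of zero-point energy in the two stretching modes to lower it further. The forecaster argued that the alkoxide at O1 was the strongest driver. H4 should have moved further than H11, and the forecaster expected N4-H4 to be clearly stretched at the saddle point. H11 should be partway to O5, and the forecaster expected the forming H11-O5 bond to be long at the transition state.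

The calculation can now be set beside these expectations.

The origin of both geometries and energies is the neural network potential OrbMol v2. Energies are gas-phase free energy (298 K and 1 atm, low modes treated after Grimme), counted from the minimum at the start of the path; at the reactant end the molecules form a single complex.

The height of the saddle point comes first, and the calculation assigns the step a barrier of 1.0 kcal/mol. The blind guess of 3.0 kcal/mol for the barrier was 2.0 kcal/mol too high. The overall balance of the step is a -3.3 kcal/mol reaction energy from start to end of the path, where the products stay together as one complex. Just one starting arrangement and conformer of the partners was followed.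

The bonds to hydrogen come next, and with them the two carbon-oxygen bonds. Wiberg bond orders come from GFN2-xTB.

On the side of the substrate, the reactant has an N11-H11 separation of 1.05 Å at the path's start. The saddle point has an N11-H11 length of 1.12 Å in the transition structure and an N11-H11 bond order of 0.65.

At the oxygen that receives H4, the saddle point shows O1-H4 of length 1.17 Å in the transition state and an O1-H4 bond order of 0.50. The product has O1-H4 measuring 0.99 Å at the product end.

The two carbon-oxygen bonds appear at the transition state with a C9-O1 bond order of 1.14 in the transition state and an O5-C10 bond order of 1.37.

Turning to the ring nitrogen of the pyridone, the reactant has an N4-H4 length of 1.05 Å in the path's first minimum. The saddle point carries an N4-H4 bond order of 0.37 at the saddle point and N4-H4 at 1.33 Å at the transition state. The guess of 1.30 Å for N4-H4 turned out 0.03 Å too short.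

The remaining bond is the one at O5, where the product has H11-O5 of length 1.00 Å in the path's last minimum. The saddle point carries an H11-O5 bond order of 0.24 in the transition structure and H11-O5 at 1.42 Å at the saddle point. The guess of 1.40 Å for H11-O5 ended up 0.02 Å too short. The potential stands in for ωB97M-V/def2-TZVPD. The energy of the saddle point was lowered by three tenths of a kcal/mol, a shift fitted to DFT on related steps.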